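A: Start with `C[C:8](C)([OH:6])[CH2:2][CH:7]=O`. C8 carries two methyl groups and the hydroxyl oxygen O6. Its neighbour C2 is a methylene, and C2 is bonded to the aldehyde carbon C7.

B: And the products?

A: `[CH2:2]=[C:8](C)C` and `O=[CH:7][OH:6]`. In the acid, O6 sits on C7, so the hydroxyl group has left C8 as a whole, with its hydrogen still on it.

B: Then name the bonds.

A: C7-O6 forms. C2-C7 breaks, and C8-O6 breaks. C8-C2 rises to a double bond. The whole step is `C[C:8](C)([OH:6])[CH2:2][CH:7]=O>>C[C:8](C)=[CH2:2].O=[CH:7][OH:6]`.

B: O6, C8, C2 and C7 are all joined in a chain in the reactant. What do they make at the saddle point?

A: There the reacting atoms form a ring of four atoms.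

B: How high is the climb through that ring, and how does its value depend on the level chosen? Give me the convention before any energy.

A: Here it is: unless something else is named, an energy here is an electronic energy at B3LYP-D3(BJ)/def2-SVP in the gas phase, and a barrier is counted from the minimum at the reactant end of the path. The saddle point and the minima on both sides were optimised at B3LYP-D3(BJ)/def2-SVP, and the other levels are single points on those structures.

B: The geometry's own level, then.

A: The calculation finds a barrier in electronic energy above the minimum at the reactant end of the path at B3LYP-D3(BJ)/def2-SVP in the gas phase that comes to 55.6 kcal/mol. The step ends with a reaction energy of 3.7 kcal/mol in electronic energy between the minima at the two ends of the path at B3LYP-D3(BJ)/def2-SVP in the gas phase.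

B: Now the level without the dispersion term in its name.

A: That single point yields a barrier in electronic energy above the minimum at the reactant end of the path at B3LYP/def2-SVP//B3LYP-D3(BJ)/def2-SVP in the gas phase that comes to 55.7 kcal/mol. For the shift, in electronic energy in the gas phase, the change from B3LYP-D3(BJ)/def2-SVP to B3LYP/def2-SVP//B3LYP-D3(BJ)/def2-SVP moves the barrier, counted from the minimum at the reactant end of the path, by 0.2 kcal/mol, which counts as about the same. Between the end points it has a reaction energy of 2.3 kcal/mol in electronic energy between the minima at the two ends of the path at B3LYP/def2-SVP//B3LYP-D3(BJ)/def2-SVP in the gas phase.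

B: And the remaining level?

A: Computed there, the step has a barrier in electronic energy above the minimum at the reactant end of the path at M06-2X/def2-TZVP//B3LYP-D3(BJ)/def2-SVP in the gas phase that comes to 60.7 kcal/mol, and the two ends are separated by a reaction energy of 4.7 kcal/mol in electronic energy between the minima at the two ends of the path at M06-2X/def2-TZVP//B3LYP-D3(BJ)/def2-SVP in the gas phase.

B: What is its shift against the starting level?

A: In electronic energy in the gas phase, the change from B3LYP-D3(BJ)/def2-SVP to M06-2X/def2-TZVP//B3LYP-D3(BJ)/def2-SVP raises the barrier, counted from the minimum at the reactant end of the path, by 5.1 kcal/mol.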